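Read from the drawn structures, `O=C(c1cc[c:5]([N+:3]#[C-:7])cc1)C(F)(F)F>>O=C(c1cc[c:5]([C:7]#[N:3])cc1)C(F)(F)F` has its reacting atoms on a benzene ring: the ring carbon C5 bears an isocyano group, with N3 bonded to the ring and C7 at the terminal position, and the ring position para to C5 bears a trifluoroacetyl group. As drawn, from left to right, this step is a rearrangement of an isocyanide to a nitrile.

In the reactant, N3 carries a formal positive charge and C7 a formal negative charge. N3 has two bonding partners, C5 on one side and C7 on the other, and the link from N3 to C7 is drawn as a triple bond. C7 has no further substituent. C5 has two ring carbons as neighbours, and each of these bears one hydrogen. The para substituent is a ketone: its carbonyl carbon is bonded to the ring, to the oxygen and to a trifluoromethyl group. None of the atoms of this ketone carries a label, and the drawn bonds of the ketone and of the six-membered ring stay as they are on both sides of the arrow. The step has one reactant and one product, built from the same atoms. Two bonds change: C5-N3 breaks and C5-C7 forms. The triple bond between the two atoms of the migrating group is drawn on both sides. In the product, C5 bears C7 through the new bond, C7 bears N3 through the carbon-nitrogen triple bond, and N3 is the terminal atom of a cyano group, with both atoms neutral as drawn.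

Both barriers count from the reactant at its lowest located minimum, at B3LYP-D3(BJ)/def2-SVP in the gas phase, with geometries and harmonic frequencies of that level; in this class one molecule passes through the saddle point. Vibrations keep half a quantum each even at absolute zero: the zero-point energy; its change on the way to the saddle point goes into the barrier. 42.6 kcal/mol in electronic energy, 41.0 kcal/mol with zero-point energy: a correction of -1.6 kcal/mol. In the 192 reactions counted for this class the median correction is -1.6 kcal/mol, four in five from -1.8 kcal/mol to -1.6 kcal/mol. Among these reactions a correction of -1.6 kcal/mol brought the electronic barrier to the one with zero-point energy, within a margin of 0.2 kcal/mol, in at least four cases in five. Here: 41.0 kcal/mol with the median correction, 41.0 kcal/mol by the calculation: 0.0 kcal/mol apart, inside the margin.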